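Exam question: trace the reaction `C/[N+:3]([O-:8])=[CH:5]/c1ccccc1F.FC(F)(F)[C:6]#[C:7]C(F)(F)F>>C[N:3]1[O:8][C:7](C(F)(F)F)=[C:6](C(F)(F)F)[C@@H:5]1c1ccccc1F` along its path, from the structures to the ring it closes, and state how high its barrier stands.

The ring of atoms in which the bonds change has five members: O8, N3 and C5 come from the nitrone, C6 and C7 from the alkyne. The step drawn here, read from left to right, is a 1,3-dipolar cycloaddition of a nitrone to an alkyne.

In `C/[N+:3]([O-:8])=[CH:5]/c1ccccc1F`, N3 carries a methyl group and a formal positive charge, O8 carries a formal negative charge and is singly bonded to N3, and C5 is doubly bonded to N3 and bears one hydrogen and an aryl ring with fluorine beside the point of attachment. In `FC(F)(F)[C:6]#[C:7]C(F)(F)F`, C6 and C7 are joined by a triple bond, and each bears a trifluoromethyl group.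

Reading across to `C[N:3]1[O:8][C:7](C(F)(F)F)=[C:6](C(F)(F)F)[C@@H:5]1c1ccccc1F`, two bonds must form: C5-C6 and O8-C7. The new ring runs N3, O8, C7, C6, C5 and back to N3, and C5 is now a stereocentre bearing the hydrogen and the aryl ring. C5-N3 drops to a single bond and C6-C7 drops to a double bond, with each trifluoromethyl group still on its carbon. N3 keeps its methyl group and, in the drawn product, bears no formal charge; O8 bears none either.

For all that comes, unless the sentence names something else, read every energy as electronic energy at B3LYP-D3(BJ)/def2-SVP in the gas phase and every barrier as measured from the complex of the two partners. Here, by bond order is meant the Wiberg bond order in the IAO basis, by charge the IAO charge.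

The pairs to watch on the way are C5 with C6 and O8 with C7. 3% of the way along the stretch of the path in which the bonds change, the electronic energy at B3LYP-D3(BJ)/def2-SVP in the gas phase lies 5.1 kcal/mol above the complex of the two partners; C5-C6 measures 2.77 Å (bond order 0.05), O8-C7 measures 2.40 Å (0.10).

Where does the transition state lie? The transition state is reached at 48% of the stretch of the path in which the bonds change.

What do C5-C6 and O8-C7 measure at that place? 48% of the way along the stretch of the path in which the bonds change, the electronic energy at B3LYP-D3(BJ)/def2-SVP in the gas phase lies 11.0 kcal/mol above the complex of the two partners; C5-C6 measures 2.28 Å (bond order 0.28), O8-C7 measures 1.96 Å (0.38).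

How high is the barrier? In the calculation the climb comes out as an 11.0 kcal/mol barrier above the complex of the two partners, in electronic energy at B3LYP-D3(BJ)/def2-SVP in the gas phase. Beside it stands an 11.9 kcal/mol barrier above the complex of the two partners, in electronic energy at ωB97M-V/def2-TZVP//B3LYP-D3(BJ)/def2-SVP in the gas phase.

How far has the bond order moved at the transition state? At the transition state the two forming bonds stand, on average, at 31% of their change in bond order; under 40% counts as early and over 60% as late, so it is early; the per cent of the stretch measures something else, the place on the way. Along the path the bonds change in one stage.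

Then look again at C5-C6 and O8-C7. 97% of the way along the stretch of the path in which the bonds change, the electronic energy at B3LYP-D3(BJ)/def2-SVP in the gas phase lies 24.2 kcal/mol below the complex of the two partners; C5-C6 measures 1.62 Å (bond order 0.91), O8-C7 measures 1.40 Å (1.03). The path goes on beyond the point at 97% of that stretch: the energy there is still 16.1 kcal/mol above the minimum at the product end of the path. For the step as a whole the calculation finds a reaction energy of -40.3 kcal/mol between the minima at the two ends of the path, in electronic energy at B3LYP-D3(BJ)/def2-SVP in the gas phase.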